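All four paths start from the same two molecules, the diene `Cl/[CH:8]=[CH:2]/[CH:9]=[CH2:6]` and its partner `O=C/[CH:3]=[CH:4]/Cl`. Chlorine sits on C8 of the diene and on C4 of the partner, the aldehyde group sits on C3, and C6 is the methylene end of the diene. Two bonds form on every path, and every product is drawn with a six-membered ring that holds one carbon-carbon double bond. On every path C9-C2 rises to a double bond; C6-C9 drops to a single bond, C2-C8 drops to a single bond, and C3-C4 drops to a single bond.

Where do the paths part? On the ortho paths C6-C4 forms and C8-C3 forms; on the meta paths C6-C3 forms and C8-C4 forms. In the meta products the two carbons that carry chlorine are bonded to each other. In the ortho products C8 is bonded to the carbon with the aldehyde group. Each pair then divides by name into endo and exo, with the same bonds in both. The endo ortho path gives `O=C[C@@H]1[C@H](Cl)C=CC[C@H]1Cl` and the exo ortho path gives `O=C[C@H]1[C@H](Cl)C=CC[C@@H]1Cl`; the endo meta path gives `O=C[C@H]1CC=C[C@@H](Cl)[C@@H]1Cl` and the exo meta path gives `O=C[C@@H]1CC=C[C@@H](Cl)[C@H]1Cl`.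

How far have the new bonds come at the transition states? The reacting atoms form a ring of six atoms on all four paths, with the diene s-cis. Progress is read here from lengths and from bond orders, and by bond order is meant the Wiberg bond order in the IAO basis, at B3LYP-D3(BJ)/def2-SVP. For the ortho pair, the optimised structures have C6-C4 at 2.05 Å and C8-C3 at 2.51 Å at the transition state of the endo ortho path, and C6-C4 at 2.06 Å and C8-C3 at 2.51 Å at the transition state of the exo ortho path. On average the two forming bonds stand at 34% of their change in bond order at the transition state of the endo ortho path, and on average the two forming bonds stand at 35% of their change in bond order at the transition state of the exo ortho path. The meta pair comes next, with C6-C3 at 2.32 Å and C8-C4 at 2.16 Å at the transition state of the endo meta path, and C6-C3 at 2.36 Å and C8-C4 at 2.12 Å at the transition state of the exo meta path. On average the two forming bonds stand at 36% of their change in bond order at the transition state of the endo meta path, and on average the two forming bonds stand at 36% of their change in bond order at the transition state of the exo meta path.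

How high is each barrier? For the energies, the level is ωB97M-V/def2-TZVP//B3LYP-D3(BJ)/def2-SVP in the gas phase and the energies are given in electronic energy, unless something else is named; a barrier is counted from the separated molecules. In rising order of the barrier in electronic energy above the separated molecules at ωB97M-V/def2-TZVP//B3LYP-D3(BJ)/def2-SVP in the gas phase: the endo ortho path, 17.2 kcal/mol; the exo ortho path, 18.3 kcal/mol, and the endo meta path, 18.4 kcal/mol, and the exo meta path, 18.7 kcal/mol, about the same.

How do the two ortho paths, with their identical new bonds, stand to each other? In the calculation, the endo ortho path is favoured over the exo ortho path, of the paths computed. The barrier in electronic energy above the separated molecules at ωB97M-V/def2-TZVP//B3LYP-D3(BJ)/def2-SVP in the gas phase of the exo ortho path lies 1.1 kcal/mol above that of the endo ortho path.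

And how do the paths stand across the fork? For the endo pair, the barrier in electronic energy above the separated molecules at ωB97M-V/def2-TZVP//B3LYP-D3(BJ)/def2-SVP in the gas phase of the endo ortho path lies 1.2 kcal/mol below that of the endo meta path. Set against the exo meta path, the barrier in electronic energy above the separated molecules at ωB97M-V/def2-TZVP//B3LYP-D3(BJ)/def2-SVP in the gas phase of the endo ortho path lies 1.5 kcal/mol below that of the exo meta path.

What sets the transition states apart? The next thing to ask is how evenly the two new bonds have come on each path. In rising order of the synchronicity at the transition state: the endo ortho path, 0.63; the exo ortho path, 0.69; the endo meta path, 0.86, and the exo meta path, 0.86, about the same.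

Which new bond stands further on along the ortho paths? At the transition state of the endo ortho path, C6-C4 is further along than C8-C3, and C6-C4 is further along than C8-C3 at the transition state of the exo ortho path.

Where on its path does each transition state stand? The transition state is early in all four paths.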